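`CS/[CH:5]=[CH:1]/[CH:7]=[CH2:2].C[C:8](C(=O)C(F)(F)F)=[CH2:3]`

Six reacting atoms make up the ring in which the bonds change: C5, C1, C7 and C2 from one molecule, C8 and C3 from the other. The step as drawn is `CS/[CH:5]=[CH:1]/[CH:7]=[CH2:2].C[C:8](C(=O)C(F)(F)F)=[CH2:3]>>CS[C@H:5]1[CH:1]=[CH:7][CH2:2][C@:8](C)(C(=O)C(F)(F)F)[CH2:3]1`. The step drawn here, read from left to right, is a Diels-Alder reaction. Partner A is `[CH2:2]=[CH:7]/[CH:1]=[CH:5]/SC`, which bears C1, C2, C5 and C7, and partner B is `[CH2:3]=[C:8](C)C(=O)C(F)(F)F`, which bears C3 and C8.

The drawn structures settle the bookkeeping. Two bonds form, C2-C8 and C5-C3, and they close the new ring. C7-C1 rises to a double bond. C2-C7, C1-C5 and C8-C3 each drop to a single bond. The substituents sit on the reacting atoms themselves: C5 carries the methylthio group, and C8 carries a methyl group and the trifluoroacetyl group, whereas C2 and C3 are methylene ends. The new bonds therefore join unlike termini, and the drawing leaves several matters open. How long is each new bond at the saddle point, and has one come further than the other? Where does that structure lie between the two ends of the path? Which partner gives up electrons? What does the shape change cost, and how high is the barrier?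

The computed transition state is exo, with the trifluoroacetyl group as the reference group. Its ring shows lengths of 2.45 Å for C2-C8 and 2.06 Å for C5-C3 at the transition state. By bond order is meant the Wiberg bond order in the IAO basis, by charge the IAO charge, at B3LYP-D3(BJ)/def2-SVP. On that scale the same structure has a C2-C8 bond order of 0.26 at the transition state and a C5-C3 bond order of 0.47. At the transition state, C5-C3 is further along than C2-C8. In terms of progress, C2-C8 stands at 27% of its change in bond order at the transition state, and C5-C3 stands at 47% of its change in bond order. As to its place on the path, the saddle point is early. Along the path the bonds change in one stage.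

The electrons can now be traced between the two molecules. In the calculation, partner A has given up 0.15 e of charge at the transition state, and partner B has taken up 0.15 e of charge at the transition state.

That leaves the energies. What follows is free energy (low modes after Grimme, 1 atm) at ωB97M-V/def2-TZVP on geometries from B3LYP-D3(BJ)/def2-SVP in the gas phase, with each barrier counted from the separated molecules, wherever nothing else is named. Bending each molecule into its transition-state geometry comes at a price, and for the two partners, the electronic distortion energy of partner A at B3LYP-D3(BJ)/def2-SVP in the gas phase, 19.6 kcal/mol, is larger than that of partner B, 13.8 kcal/mol. Set against these costs is an electronic interaction energy of -23.4 kcal/mol between the two distorted partners at the transition state at B3LYP-D3(BJ)/def2-SVP in the gas phase. For the step as a whole, the calculation gives a barrier that comes to 34.0 kcal/mol in free energy (low modes after Grimme, 1 atm) above the separated molecules at ωB97M-V/def2-TZVP//B3LYP-D3(BJ)/def2-SVP in the gas phase. Where the step ends is given by a reaction energy of -21.2 kcal/mol in free energy (low modes after Grimme, 1 atm) between the separate, relaxed molecules of the two sides at ωB97M-V/def2-TZVP//B3LYP-D3(BJ)/def2-SVP in the gas phase.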